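Question: in the step `Br[C:5]#[N+:8][O-:4].C[C:9](C)=[N:1]CC#N>>C[C:9]1(C)[O:4][N:8]=[C:5](Br)[N:1]1CC#N`, what does each molecule bring, and which bonds are new on the product side?

The ring in which the bonds change has five atoms: C5, N8 and O4 come from one molecule, N1 and C9 from the other. The step drawn here, read from left to right, is a 1,3-dipolar cycloaddition of a nitrile oxide to an imine.

The nitrile oxide is `Br[C:5]#[N+:8][O-:4]`. Its C5 carries a bromine atom and is joined to N8 by a triple bond; N8 bears the formal positive charge, and O4, the end atom, bears the formal negative charge. The imine is `C[C:9](C)=[N:1]CC#N`. Its N1 and C9 share a double bond, two methyl groups sit on C9, and a methylene group bearing a cyano group sits on N1. The product is `C[C:9]1(C)[O:4][N:8]=[C:5](Br)[N:1]1CC#N`, a single molecule with no formal charges. Two bonds are new on this side: C5-N1 forms between the carbon of the nitrile oxide and the nitrogen of the imine, and O4-C9 forms between the oxygen of the nitrile oxide and the carbon of the imine. As drawn, no bond breaks. C5-N8 drops to a double bond, and N1-C9 drops to a single bond.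

The class is one in which two molecules become one; for both reaction energies the reactant side's energy is taken off the product side's: a difference between the separate, relaxed molecules of the two sides; everything here is at B3LYP-D3(BJ)/def2-SVP in the gas phase, the geometries and harmonic frequencies too; each species counts as an ideal gas at 1 atm, 298.15 K. This step has an electronic reaction energy of -47.0 kcal/mol; in free energy it stands at -29.8 kcal/mol: a correction of +17.2 kcal/mol. By itself the entropy term is +15.2 kcal/mol: of two molecules' translation and rotation only one molecule's is left in the product; the remaining +2.0 kcal/mol of the correction comes from zero-point energy and thermal enthalpy. Across all classes, over 22,021 computed steps in which two molecules become one (none larger than 28 non-hydrogen atoms), the median correction is +18.1 kcal/mol, four in five from +16.1 kcal/mol to +19.7 kcal/mol; a step of an unknown class can go by this: add 18.1 kcal/mol to its electronic reaction energy, give or take 2.0 kcal/mol. That count is mostly of cycloadditions, though, and a whole class of any kind can lie outside its margin, often at about 15 kcal/mol. In this one class 74 steps are counted: median correction +17.5 kcal/mol, four fifths of them between +16.3 kcal/mol and +18.8 kcal/mol; this step lies inside that range. The finer rule puts the reaction energy in free energy of a further step of the class at its electronic reaction energy plus 17.5 kcal/mol, margin 1.3 kcal/mol, that range's farthest reach from its median; the margins told here describe the correction's spread, not the reaction energy's accuracy. The coarser rule, worked on this step, gives -28.9 kcal/mol where the calculation has -29.8 kcal/mol: 0.9 kcal/mol apart, inside the coarser rule's margin of 2.0 kcal/mol. The class's rule, worked likewise: -47.0 kcal/mol plus 17.5 kcal/mol gives -29.5 kcal/mol, 0.3 kcal/mol from the computed -29.8 kcal/mol, inside the class's margin of 1.3 kcal/mol; here the class's rule comes nearer.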